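What happens, bond by bond, in the step `COC(=O)C[N+:3](=[CH2:1])[O-:8].CN(C)C(=O)[C:9]#[CH:4]>>COC(=O)C[N:3]1[CH2:1][C:9](C(=O)N(C)C)=[CH:4][O:8]1`, and how high is its barrier?

The bonds C1-C9 and O8-C4 have to form, and no bond has to break as drawn. C1-N3 drops to a single bond, and C9-C4 drops to a double bond. The step drawn here, read from left to right, is a 1,3-dipolar cycloaddition of a nitrone to an alkyne. Partner A is `[CH2:1]=[N+:3]([O-:8])CC(=O)OC`, which bears C1, N3 and O8, and partner B is `[CH:4]#[C:9]C(=O)N(C)C`, which bears C4 and C9.

In partner A, N3 is formally positive and O8 formally negative; C1 is a methylene end, and N3 also carries a methylene group that leads to the methyl ester. In partner B, C9 carries the dimethylamide group and the terminal carbon C4 carries a hydrogen. The new bonds join C1 to the substituted carbon C9 and O8 to the terminal carbon C4. The product is a ring of five atoms.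

For all that comes next, by bond order is meant the Wiberg bond order in the IAO basis, by charge the IAO charge, at B3LYP-D3(BJ)/def2-SVP. What does the transition state look like? The optimised structure has C1-C9 at 2.31 Å and O8-C4 at 1.99 Å at the transition state. The ring closes with C1-C9 measuring 1.52 Å at the product end of the path and O8-C4 measuring 1.35 Å.

Which of the two new bonds has come further? The bond order of C1-C9 at the transition state, 0.28, is smaller than that of O8-C4, 0.38. C1-C9 has covered 28% of the way to its product bond order at the transition state, while O8-C4 has covered 33% of the way to its product bond order. O8-C4 and C1-C9 are about equally far along at the transition state, and the calculation assigns a synchronicity of 0.92 at the transition state.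

What of the bonds that lose order? The same saddle point has a bond order of 1.44 for C1-N3 at the transition state, a bond order of 2.44 for C9-C4 and a bond order of 1.21 for N3-O8.

Where on the path does this point lie, and in how many stages do the bonds change? The saddle point is early, and along the path the bonds change in one stage.

Which partner gives electrons? Partner A has given up 0.08 e of charge at the transition state, and partner B has taken up 0.08 e of charge at the transition state. Between the frontier orbitals, the gap from the HOMO of partner A to the LUMO of partner B at B3LYP-D3(BJ)/def2-SVP, 5.4 eV, is smaller than the gap from the HOMO of partner B to the LUMO of partner A at B3LYP-D3(BJ)/def2-SVP, 5.9 eV.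

What does it cost to bend each partner into shape? Energies are given in free energy (low modes after Grimme, 1 M) at ωB97M-V/def2-TZVP//B3LYP-D3(BJ)/def2-SVP in the gas phase and a barrier is counted from the complex of the two partners, unless something else is named. For the bending itself, the electronic distortion energy of partner A at B3LYP-D3(BJ)/def2-SVP in the gas phase, 12.3 kcal/mol, is larger than that of partner B, 9.6 kcal/mol. Set beside these costs is an electronic interaction energy of -21.7 kcal/mol between the two distorted partners at the transition state at B3LYP-D3(BJ)/def2-SVP in the gas phase.

How high is the barrier, and where does the step end? The calculation gives a barrier of 18.6 kcal/mol at ωB97M-V/def2-TZVP//B3LYP-D3(BJ)/def2-SVP in the gas phase, in free energy (low modes after Grimme, 1 M), above the complex of the two partners. The step closes with a reaction energy of -40.6 kcal/mol at ωB97M-V/def2-TZVP//B3LYP-D3(BJ)/def2-SVP in the gas phase, in free energy (low modes after Grimme, 1 M), between the minima at the two ends of the path.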